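Can you walk me through `C=[C:8]=[C:2](C)C[NH:6][C:3](C)=O>>C=[C:8]([C:3](C)=O)[C:2]1(C)C[NH:6]1`, one bond at a time?

Let's begin at the reactant end of the path, where every bond is still as drawn in `C=[C:8]=[C:2](C)C[NH:6][C:3](C)=O`. C2 and C8 are joined by a double bond, and C8 carries a second double bond to a methylene end, so two double bonds meet at C8. C2 also bears a methyl group and a methylene group, and that methylene group leads on to N6. N6 carries one hydrogen and the acetyl group, whose carbonyl carbon is C3.

Now set that beside `C=[C:8]([C:3](C)=O)[C:2]1(C)C[NH:6]1`. There C3 is bonded to C8, which keeps its double bond to the methylene end, and N6 is bonded to C2, closing a three-membered ring of C2, N6 and the methylene carbon. Reading the two drawings against each other, C3-C8 forms, N6-C2 forms, N6-C3 breaks and C2-C8 drops to a single bond. These changes all run through C2, C3, C8 and N6, and at the transition state the reacting atoms form a ring of four atoms. We can take the path in order and ask each question where it arises.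

One note on the numbers: unless something else is named, an energy here is an electronic energy at B3LYP-D3(BJ)/def2-SVP in the gas phase, and a barrier is counted from the minimum at the reactant end of the path. Likewise, bond orders are Wiberg bond orders in the IAO basis and charges are IAO charges.

Turn to C3 and C8, the atoms of the new carbon-carbon bond: at 26% of the stretch of the path in which the bonds change the electronic energy at B3LYP-D3(BJ)/def2-SVP in the gas phase is 62.4 kcal/mol above the minimum at the reactant end of the path, with C3-C8 at 1.77 Å (bond order 0.54), N6-C2 at 2.31 Å (0.04), N6-C3 at 1.50 Å (0.91).

Where does the transition state lie? The transition state lies at 50% of the stretch of the path in which the bonds change. The climb to that point comes to a 69.8 kcal/mol barrier in electronic energy above the minimum at the reactant end of the path at B3LYP-D3(BJ)/def2-SVP in the gas phase. Beside it stands a 73.5 kcal/mol barrier in electronic energy above the minimum at the reactant end of the path at ωB97M-V/def2-TZVP//B3LYP-D3(BJ)/def2-SVP in the gas phase.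

How far have the forming and breaking bonds come at that saddle point? The three forming and breaking bonds have made 57% of their change in bond order at the transition state, on average: by that measure (under 40% early, over 60% late) it is central; where it lies on the way, in per cent of the stretch, is another measure.

How do C3-C8 and its partners compare at the transition state? At the transition state, N6-C2 is less advanced than C3-C8, and at the transition state, C3-C8 is further along than N6-C3.

Do the bonds change together or one after the other? Along the path C3-C8 changes before N6-C2, and along the path C3-C8 changes before N6-C3. The path has a single stage.

Now watch N6, with its bonds to C2 and C3: at 76% of the stretch of the path in which the bonds change the electronic energy at B3LYP-D3(BJ)/def2-SVP in the gas phase is 54.9 kcal/mol above the minimum at the reactant end of the path, with C3-C8 at 1.53 Å (bond order 0.91), N6-C2 at 1.86 Å (0.73), N6-C3 at 2.12 Å (0.18).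

At 76% of that stretch the path is not yet at its end: the energy there lies 37.9 kcal/mol above the minimum at the product end of the path. The calculation gives a reaction energy of 17.0 kcal/mol in electronic energy between the minima at the two ends of the path at B3LYP-D3(BJ)/def2-SVP in the gas phase.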